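`F[C:5]1=[CH:8][C@H:1]2O[C@@H:3]1[CH:6]=[CH:4]2>>F[C:5]#[CH:8].o1[cH:1][cH:4][cH:6][cH:3]1`

`CC(=O)N(C)[C:5]1=[CH:8][C@H:1]2O[C@@H:3]1[CH:6]=[CH:4]2>>CC(=O)N(C)[C:5]#[CH:8].o1[cH:1][cH:4][cH:6][cH:3]1`

Read from left to right, both reactions drawn here are of one class: each is a retro-Diels-Alder loss of an alkyne from a 7-oxanorbornadiene to a furan.

The single change between the two structures is the group on C5: the fluoro member carries a fluorine atom there, and the acetyl(methyl)amino member carries an acetyl(methyl)amino group, whose nitrogen is bonded to C5 and also bears one methyl group and one acetyl group. Each reactant is a bicycle, a six-membered carbon ring spanned by a one-atom oxygen bridge. The oxygen links C1 and C3, and the carbon ring holds two double bonds, C5-C8 and C4-C6. C8 carries a hydrogen atom. In both reactions C1-C8 and C3-C5 break, and no bond forms between atoms that start apart. C5 is an end of the breaking bond C3-C5, so the changed group stands directly on a reacting atom. C5-C8 becomes a triple bond. C1-C4 and C6-C3 each rise to a double bond, and C4-C6 drops to a single bond. The oxygen stays bonded to C1 and C3. The products are furan, common to both members, and a terminal alkyne in which C5 bears the changed group and C8 its hydrogen atom.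

Which barrier is the lower is said only for gaps over 1.0 kcal/mol; either member's barrier starts from the reactant at its lowest located minimum; both media are asked on one set of geometries, optimised in the gas phase; the numbers compared are electronic energies at B3LYP-D3(BJ)/def2-SVP. In the gas phase one finds a barrier of 43.5 kcal/mol for the fluoro member and of 37.6 kcal/mol for the acetyl(methyl)amino member; the acetyl(methyl)amino member's is the lower by 5.9 kcal/mol. The fluoro member's barrier stands at 43.7 kcal/mol and the acetyl(methyl)amino member's at 38.5 kcal/mol in a conductor-like polarizable continuum model of acetonitrile; the gap is 5.2 kcal/mol, and the lower barrier is the acetyl(methyl)amino member's. The change from the gas phase to the conductor-like model of acetonitrile moves the fluoro member's barrier by +0.2 kcal/mol and the acetyl(methyl)amino member's by +0.9 kcal/mol: the gap (the acetyl(methyl)amino member's barrier less the fluoro member's) goes from -5.9 kcal/mol to -5.2 kcal/mol and so moves by 0.7 kcal/mol. Taking the counted pairs of the class together, 202 pairs of 157 reactions, the median size of a barrier's move is 0.2 kcal/mol, that of a gap's move 0.3 kcal/mol; 0.5 kcal/mol or less holds for eight of ten gaps; where the gap is called in the gas phase, in 95 pairs, the order holds in the conductor-like model of acetonitrile in 90, turns in none and is too close to call in 5; the count holds this pair too. As for a further pair of this class, take the gap in the gas phase as the estimate of the gap in the conductor-like model of acetonitrile, usually to within 0.5 kcal/mol; a barrier by itself moves by 0.2 kcal/mol in the median, no further than a gap (0.3 kcal/mol); these numbers are on the change of medium alone, not on how true the continuum model is. Here the gap moves by 0.7 kcal/mol and so lies beyond the 0.5 kcal/mol that eight of ten keep; the acetyl(methyl)amino member has the lower barrier in the gas phase and in the conductor-like model of acetonitrile alike: the order holds.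

How often such an estimate holds was counted on some computed cases of the class; for further cases it may hold less often.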